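Read off the structures as drawn, each end of the nitrile imine carries one hydrogen, and the alkyne carries a cyclopropyl group on one carbon and a hydrogen on the other: `[CH:5]#[N+:9][NH-:3].C1CC1[C:7]#[CH:6]>>C1CC1[c:7]1[cH:5][n:9][nH:3][cH:6]1`. The step drawn here, read from left to right, is a 1,3-dipolar cycloaddition of a nitrile imine to an alkyne.

The nitrile imine `[CH:5]#[N+:9][NH-:3]` is a chain of three heavy atoms. C5 bears one hydrogen and is drawn with a triple bond to N9, which carries the formal positive charge. N9 is joined by a single bond to N3, which carries the formal negative charge and one hydrogen. The alkyne `C1CC1[C:7]#[CH:6]` is a terminal one: C6 bears a hydrogen, C7 bears the cyclopropyl group, and C7-C6 is drawn as a triple bond. The cyclopropyl group is a ring of three carbons.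

Two bonds form, C5-C7 and N3-C6, and each joins an end of the nitrile imine to one alkyne carbon. The carbon end C5 meets C7, the alkyne carbon with the cyclopropyl group, and the nitrogen end N3 meets the terminal carbon C6. At the saddle point C5, N9, N3, C6 and C7 form a ring of five atoms.

The product `C1CC1[c:7]1[cH:5][n:9][nH:3][cH:6]1` is a pyrazole, a five-membered ring with no formal charge, and C5-C7 and N3-C6 are its new bonds. In a drawing with localised double bonds, C5-N9 and C7-C6 are double bonds and N9-N3 is a single bond. C7 now bears the cyclopropyl group, C5, C6 and N3 each bear one hydrogen, and N9 bears none.

Electronic energies in the gas phase, barriers from the separated molecules; both levels on geometries from B3LYP-D3(BJ)/def2-SVP. 12.7 kcal/mol at B3LYP/def2-SVP, 8.0 kcal/mol at B3LYP-D3(BJ)/def2-SVP: this step's barrier moves by -4.7 kcal/mol between the two. Its class, 103 steps computed alike, has a median of -5.8 kcal/mol for that change, with eight of ten from -7.5 kcal/mol to -4.8 kcal/mol: this step lies over the upper end of that span. For a next step of this class computed alike: add the class's median to the barrier at B3LYP/def2-SVP and allow for 1.7 kcal/mol: in eight of ten or more of these steps the sum lay that near the barrier at B3LYP-D3(BJ)/def2-SVP. For this step too the sum came within the allowance: 6.9 kcal/mol, 1.1 kcal/mol from its barrier at B3LYP-D3(BJ)/def2-SVP; the allowance is the longer of the span's two sides, so a step beyond the span's nearer end can still lie within the allowance; taken as it is, the barrier at B3LYP/def2-SVP misses that at B3LYP-D3(BJ)/def2-SVP by 4.7 kcal/mol; this step is one of the 103 steps counted.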